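`CO[C:1]1=[N:8][C@H:3](C2OCCO2)[CH2:5]1>>CO[C:1](/[N:8]=[CH:3]/C1OCCO1)=[CH2:5]`

`CO[C:1]1=[N:8][C@H:3](Br)[CH2:5]1>>CO[C:1](/[N:8]=[CH:3]/Br)=[CH2:5]`

Each of the two reactions drawn here, read from left to right, is a four-electron ring opening of a 1-azetine.

The 1,3-dioxolan-2-yl member and the bromo member both start from a four-membered ring of C1, N8, C3 and C5, with a methoxy group on C1, a double bond between C1 and N8, and a methylene unit at C5. C3 is a stereocentre that carries one hydrogen and the varied group. In each reaction one bond breaks: C5-C3, the ring bond between the methylene carbon and C3. No bond forms between previously unbonded atoms. In the same step C5-C1 rises to a double bond, N8-C3 rises to a double bond, and C1-N8 drops to a single bond. The one group that is changed sits directly on C3, an atom that loses a ring bond. In the 1,3-dioxolan-2-yl member it is a saturated five-membered ring with two oxygen atoms, attached through the carbon that lies between them; in the bromo member it is a bromine atom. Each product is an open chain running C5, C1, N8, C3, with a terminal methylene double-bonded to C1, the methoxy group on C1, and N8 double-bonded to C3, which bears one hydrogen and the varied group.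

At 1.0 kcal/mol or less a gap counts as too close to call; the geometries come from B3LYP-D3(BJ)/def2-SVP for both kinds of energy, the harmonic frequencies from the same level; both members' barriers are counted from the reactant at its lowest located minimum; the barriers are given at B3LYP-D3(BJ)/def2-SVP, in the gas phase, all of them; the free energies are for 298.15 K, each molecule taken as an ideal gas at 1 atm.

In electronic energy, the 1,3-dioxolan-2-yl member has a barrier of 38.1 kcal/mol and the bromo member one of 32.9 kcal/mol; the gap is 5.2 kcal/mol, and the lower barrier is the bromo member's.

In free energy the barrier is 35.6 kcal/mol for the 1,3-dioxolan-2-yl member and 30.9 kcal/mol for the bromo member: the bromo member has the lower barrier, by 4.7 kcal/mol.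

With the change of the kind of energy the 1,3-dioxolan-2-yl member's barrier moves by -2.5 kcal/mol and the bromo member's by -2.0 kcal/mol; with its sign, as the bromo member's barrier less the 1,3-dioxolan-2-yl member's, the gap reads -5.2 kcal/mol and then -4.7 kcal/mol: a move of 0.5 kcal/mol.

Across 399 counted pairs of 336 reactions in this class, the median size of a barrier's move is 1.6 kcal/mol, that of a gap's move 0.3 kcal/mol; 0.7 kcal/mol or less is the move of eight gaps in ten; where the gap is called in electronic energy, in 266 pairs, the order holds in free energy in 251, turns in none and is too close to call in 15; the count takes in this pair too.

As for a further pair of this class, the gap in electronic energy stands for the gap in free energy, give or take 0.7 kcal/mol in eight cases of ten; a barrier by itself moves by 1.6 kcal/mol in the median, at least twice as far as a gap (0.3 kcal/mol); what is counted is what the change of the kind of energy does to a pair's gap, not the error of the harmonic treatment.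

Here the gap moves by 0.5 kcal/mol, which is within the allowance of 0.7 kcal/mol; and the order stands: the lower barrier is the bromo member's in electronic energy and in free energy.

How often such an estimate holds was counted on some computed cases of the class; for further cases it may hold less often.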